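Notes to self on one step: `C1CC12[CH:7]=[CH:1][CH:3]=[CH:8]2.c1cc(C[CH:5]=[O:4])co1>>c1cc(C[C@H:5]2[C@@H:7]3C4(CC4)[C@@H:8]([CH:3]=[CH:1]3)[O:4]2)co1`.

The forecaster reasoned that the aldehyde group should be a rather poor two-atom partner. It reasoned that the alkyl chain on C5 should offer no extra activation, and that the lowest empty orbital of the carbonyl group should get little help from conjugation.

As drawn, from left to right, this step is a hetero-Diels-Alder reaction of a diene with a heterodienophile.

Partner A is `[CH:1]1=[CH:7]C2([CH:8]=[CH:3]1)CC2`, which bears C1, C3, C7 and C8, and partner B is `[O:4]=[CH:5]Cc1ccoc1`, which bears O4 and C5.

Reading the drawing: C7-C5 and C8-O4 are the two bonds that form, and they close a six-membered ring of O4, C5, C7, C1, C3 and C8. The spiro carbon bridges C7 and C8 and keeps its cyclopropane. C5-O4 drops to a single bond. C7-C1 and C3-C8 drop to single bonds, while C1-C3 rises to a double bond.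

The forecaster judged partner A to be reactive by nature because its diene ends are held close together. The spiro cyclopropane should add neither strong conjugation nor much obstruction to the approach. The forecaster expected a barrier distinctly above that of a cyclopentadiene with an activated alkene.

On the geometry, the forecaster argued that the polar carbonyl group should make the event asynchronous. The nucleophilic end C7 should engage the electrophilic carbon C5 somewhat ahead of the oxygen end, so C8-O4 should be a little longer than C7-C5 at the saddle point. The forecaster reasoned that closing a cyclic ether should be only moderately exothermic. It concluded that the transition state should be central, neither very early nor very late.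

Now the calculation. The saddle point belongs to the endo path, and its reacting atoms form a ring of six atoms. Its vibrations include a single imaginary frequency of 531i cm-1, and the path has a single stage.

Take the carbon end of the new ring. The optimised structure has C7-C5 at 1.93 Å at the transition state, against C7-C5 at 1.57 Å at the product end of the path. The blind forecast of 2.10 Å for C7-C5 at the transition state was 0.17 Å too long.

On the oxygen side the structure has C8-O4 at 2.07 Å, against C8-O4 at 1.46 Å at the product end of the path. The blind forecast of 2.20 Å for C8-O4 at the transition state was 0.13 Å too long, which counts as a hit.

How far have the bonds come? For this question, the charges are IAO charges and the bond orders are of Wiberg's kind, in the IAO basis, at B3LYP-D3(BJ)/def2-SVP. The two new bonds show a bond order of 0.54 for C7-C5 at the transition state and a bond order of 0.34 for C8-O4. Around the ring, the saddle point carries a bond order of 1.48 for C1-C3, a bond order of 1.29 for C7-C1 and a bond order of 1.38 for C3-C8. The carbonyl bond stands at a bond order of 1.38 for C5-O4. C7-C5 stands at 57% of its change in bond order, and C8-O4 stands at 38% of its change in bond order. On average the two forming bonds stand at 47% of their change in bond order. As to the look of the saddle point, the blind forecast that the transition state would be central holds: this is a central transition state.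

Now the energies, where here the level is ωB97M-V/def2-TZVP//B3LYP-D3(BJ)/def2-SVP in the gas phase, energies are told in electronic energy and a barrier is measured from the separated molecules, save where something else is named. How is the climb shared between the partners? The electronic distortion energy of partner B at B3LYP-D3(BJ)/def2-SVP in the gas phase, 18.5 kcal/mol, is smaller than that of partner A, 24.3 kcal/mol. The 24.3 kcal/mol of electronic energy to distort partner A, the 18.5 kcal/mol of electronic energy to distort partner B and the electronic interaction energy of -24.9 kcal/mol between them add up to the barrier of 17.9 kcal/mol in electronic energy above the separated molecules at B3LYP-D3(BJ)/def2-SVP in the gas phase.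

Between the two ends of the step stands a -8.9 kcal/mol reaction energy between the separate, relaxed molecules of the two sides, in electronic energy at ωB97M-V/def2-TZVP//B3LYP-D3(BJ)/def2-SVP in the gas phase.

Last, the height of the barrier across the methods. With the saddle point and the minima on both sides kept as optimised at B3LYP-D3(BJ)/def2-SVP, the barrier in electronic energy above the separated molecules in the gas phase comes to 17.9 kcal/mol at B3LYP-D3(BJ)/def2-SVP, 22.1 kcal/mol at B3LYP-D3(BJ)/def2-TZVP, 17.8 kcal/mol at PBE0-D3(BJ)/def2-TZVP, 21.8 kcal/mol at ωB97X-D/6-311+G(d,p) and 21.2 kcal/mol at ωB97M-V/def2-TZVP. The blind forecast of 27.0 kcal/mol for the barrier in electronic energy above the separated molecules at ωB97M-V/def2-TZVP//B3LYP-D3(BJ)/def2-SVP in the gas phase was 5.8 kcal/mol too high.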